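`CC(=O)O/[CH:8]=[CH:7]/[CH:9]=[CH2:3].C1CC1[CH:4]=[S:2]`

Both reactions start from the same diene, `CC(=O)O/[CH:8]=[CH:7]/[CH:9]=[CH2:3]`, with its ester oxygen on C8 and a methylene end at C3. Both bring to it a carbon-sulfur double bond, C4-S2, with one hydrogen and one further group on C4. The cyclopropyl member, as drawn, is `CC(=O)O/[CH:8]=[CH:7]/[CH:9]=[CH2:3].C1CC1[CH:4]=[S:2]>>CC(=O)O[C@@H:8]1[CH:7]=[CH:9][CH2:3][C@H:4](C2CC2)[S:2]1`. Two bonds form, C3-C4 and C8-S2, and a six-membered ring closes.

What is changed? Only the group on C4: cyclopropyl in `[S:2]=[CH:4]C1CC1`, phenyl in `[S:2]=[CH:4]c1ccccc1`. C4 takes on a new bond, C3-C4, and the group sits directly on that atom. S2, next to C4, takes on the other new bond, C8-S2. Two questions are open. How high is the barrier with each group? And does a change on C4 reach C3-C4 alone, or C8-S2 as well?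

The barrier settles the first question. Here the level is ωB97M-V/def2-TZVP//B3LYP-D3(BJ)/def2-SVP in the gas phase, the energies are given in electronic energy and a barrier is counted from the separated molecules, unless something else is named. The members are compared by their endo transition states, and the exo ones are left out. In the calculation, from the cyclopropyl member to the phenyl member the barrier in electronic energy above the separated molecules at ωB97M-V/def2-TZVP//B3LYP-D3(BJ)/def2-SVP in the gas phase goes down by 2.4 kcal/mol, from 11.5 kcal/mol to 9.1 kcal/mol. For a second reading of this pair of reactions, the barrier in electronic energy above the separated molecules at B3LYP-D3(BJ)/def2-SVP in the gas phase for the cyclopropyl member, 5.6 kcal/mol, is higher than that for the phenyl member, 3.6 kcal/mol.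

Next come the transition states, and with them a scale for the bonds: bond orders are Wiberg bond orders in the IAO basis, at B3LYP-D3(BJ)/def2-SVP. On the path as a whole, the transition state is early in both members.

What of C3-C4, the new bond on the atom that carries the group? The optimised structures show 2.20 Å for C3-C4 and 2.64 Å for C8-S2 at the transition state of the cyclopropyl member, and 2.19 Å for C3-C4 and 2.56 Å for C8-S2 at the transition state of the phenyl member. Set side by side, the two members are about the same in the C3-C4 distance and the mean share of their change in bond order that the two forming bonds have made, all at the transition state.

The other new bond, C8-S2, joins S2 to the end of the diene that carries the ester oxygen. How long is it in each member? C8-S2 at the transition state of the phenyl member, 2.56 Å, is shorter than that bond at the transition state of the cyclopropyl member, 2.64 Å.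

How evenly do the two new bonds change? For this measure, the synchronicity at the transition state of the cyclopropyl member, 0.81, is smaller than that at the transition state of the phenyl member, 0.88.

Where does each step end? In the product C9-C7 rises to a double bond, and C3-C9, C7-C8 and C4-S2 each drop to a single bond. For the whole change from the separate molecules to the ring, the reaction energy in electronic energy between the separate, relaxed molecules of the two sides at ωB97M-V/def2-TZVP//B3LYP-D3(BJ)/def2-SVP in the gas phase for the cyclopropyl member, -40.6 kcal/mol, is lower than that for the phenyl member, -37.5 kcal/mol.

Does the C8-S2 distance at the transition state go along with the barrier in this pair?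

In this pair the lower barrier in electronic energy above the separated molecules at ωB97M-V/def2-TZVP//B3LYP-D3(BJ)/def2-SVP in the gas phase goes with the shorter C8-S2 distance at the transition state.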